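Let me put the step down as drawn: `Clc1cc(Cl)c[n:5]c1.CC(C)[C:4](=[O:9])[O:3][OH:8]>>Clc1cc(Cl)c[n+:5]([O-:8])c1.CC(C)[C:4]([OH:9])=[O:3]`.

Two bonds have to form: N5-O8 and H8-O9. Two have to break: O8-H8 and O8-O3. The pyridine ring has six atoms and carries two chlorines. N5 is its nitrogen. In the peracid, O8 carries H8 and is bonded to O3. O3 sits on C4. C4 also carries O9 as a double-bonded oxygen, and an isopropyl group. On the right, O8 sits on N5, with a formal negative charge on O8 and a formal positive charge on N5. The former H8 sits on O9. So the oxygen O8 passes from O3 to N5, and H8 passes from O8 to O9. I write the two oxygens apart with care: O8 is the one that moves, O3 is the one that stays on C4. In the same step, O3-C4 rises to a double bond and C4-O9 drops to a single bond. Both chlorines keep their places.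

The step drawn here, read from left to right, is an oxidation of a pyridine at nitrogen to its N-oxide by a peracid.

I fix my conventions now: unless the sentence names something else, read every energy as electronic energy at B3LYP-D3(BJ)/def2-SVP in the gas phase and every barrier as measured from the complex of the two partners. Also, bond orders are Wiberg bond orders in the IAO basis.

Now I walk the path from the reactant end. I watch N5-O8, H8-O9, O8-H8 and O8-O3. In the calculation, the point at 2% of the stretch of the path in which the bonds change has an electronic energy at B3LYP-D3(BJ)/def2-SVP in the gas phase of 16.5 kcal/mol above the complex of the two partners, with 2.17 Å for N5-O8 (bond order 0.09), 1.73 Å for H8-O9 (0.10), 0.99 Å for O8-H8 (0.74), 1.50 Å for O8-O3 (0.87).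

Where does the transition state lie? 51% of the stretch of the path in which the bonds change lies before the transition state.

How high does it stand? Computed, the climb comes out as a 28.0 kcal/mol barrier above the complex of the two partners, in electronic energy at B3LYP-D3(BJ)/def2-SVP in the gas phase. Beside it I set a 33.9 kcal/mol barrier above the complex of the two partners, in electronic energy at ωB97M-V/def2-TZVP//B3LYP-D3(BJ)/def2-SVP in the gas phase.

How far have the bonds gone at that saddle? The four forming and breaking bonds have made 33% of their change in bond order at the transition state, on average: by that measure (under 40% early, over 60% late) it is early; where it lies on the way, in per cent of the stretch, is another measure.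

Of O8-O3 and N5-O8, which has come further there? At the transition state, N5-O8 is less advanced than O8-O3.

And O8-O3 against O8-H8? O8-O3 is further along than O8-H8 at the transition state.

And O8-O3 against H8-O9? At the transition state, O8-O3 is further along than H8-O9.

Do the bonds change together or one after the other? Along the path O8-H8 lags behind O8-O3, and along the path N5-O8 changes before O8-H8. I note that the path runs in one stage.

I turn to O8-O3 and O8-H8 at one more point, with N5-O8 and H8-O9 beside them. Here I find that the point at 76% of the stretch of the path in which the bonds change has an electronic energy at B3LYP-D3(BJ)/def2-SVP in the gas phase of 21.6 kcal/mol above the complex of the two partners, with 1.55 Å for N5-O8 (bond order 0.86), 1.41 Å for H8-O9 (0.32), 1.12 Å for O8-H8 (0.54), 2.14 Å for O8-O3 (0.15).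

At 76% of that stretch the path is not yet at its end: the energy there lies 48.0 kcal/mol above the minimum at the product end of the path. The step has a -26.4 kcal/mol reaction energy between the minima at the two ends of the path, in electronic energy at B3LYP-D3(BJ)/def2-SVP in the gas phase.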